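`[CoH:4]<-1(<-[CH:3](=[CH2:5]1)[C@@H](c1ccccc1)[C@H]1C(=O)C[C@@H]([C@H](O)C1)OC)(<-[C-:6]#[O+])(<-[C-:1]#[O+])<-[C-]#[O+]`

The organic partner here is a terminal alkene held side-on on cobalt Co4 through C3 and C5, with C5 as the end methylene and C3 as the inner carbon. C3 carries a benzylic carbon that bears a phenyl group and a cyclohexanone ring, and that ring has hydroxyl and methoxy groups on neighbouring carbons. The step, from start to end, reads `[CoH:4]<-1(<-[CH:3](=[CH2:5]1)[C@@H](c1ccccc1)[C@H]1C(=O)C[C@@H]([C@H](O)C1)OC)(<-[C-:6]#[O+])(<-[C-:1]#[O+])<-[C-]#[O+]>>[Co:4](<-[C-:1]#[O+])(<-[C-]#[O+])([CH2:5][CH2:3][C@@H](c1ccccc1)[C@@H]1C[C@H]([C@@H](OC)CC1=O)O)<-[C-:6]#[O+]`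

What happens here is a hydride shift from cobalt to the inner carbon of a bound alkene. C3-H4 forms, and Co4-H4 and Co4-C3 pass into an agostic contact. Arrows mark ligand atoms that lend electrons to the metal, and neighbouring carbons with arrows are held side-on as one unit. In the starting complex Co4 holds three carbon monoxide ligands. Next to those carbonyls sit the hydride H4 and the alkene. At the start the alkene is already lined up with the bond from Co4 to H4. On Co4, C6 starts opposite H4, and at the end it stands beside H4. At the end, C5 is an alkyl carbon bonded to Co4, and the ketone, the phenyl group, the hydroxyl and the methoxy stay as drawn at the start. Though it is not drawn, at the end H4 and C3 are still held by Co4, an agostic contact. Behind energies and coordinates stands the neural network potential OrbMol v2; OrbMol v2 imitates ωB97M-V/def2-TZVPD, and a small network taught at that level on like steps corrected both geometries and energies. Now for the forecast and its reasons.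

The forecaster had the structures, the type of step, the method and a remark on the start, but no number. The forecaster judged that the carbonyl ligands left the metal electron-poor, with the hydride still mobile. It reasoned that no rotation had to be paid for, which made the step a simple slide of H4 onto C3. It also reasoned that the carbonyl C6 weakened the metal-hydrogen bond from its place on the metal, which helped the hydride on its way. It expected the branched group on C3 to add some crowding at the inner carbon, while the metal ended on the unhindered terminal C5. It judged that the new carbon-hydrogen bond and a metal-carbon sigma bond, helped by an agostic contact or the nearby phenyl ring, made the step moderately downhill. From an easy, downhill step it inferred an early saddle point, with the metal-hydrogen bond stretched a little and the forming bond still long.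

Here is what the calculation found. The scale is gas-phase electronic energy, from the starting minimum. The forward step crosses a barrier that comes to 1.4 kcal/mol. The barrier belongs to a single starting conformer. The guess for the barrier, 6.0 kcal/mol, lay 4.6 kcal/mol too high. The same profile gives 6.5 kcal/mol for the reverse step. Counted from the start, the final form is 5.1 kcal/mol lower. On end minus start the forecaster named -9.0 kcal/mol, which is 3.9 kcal/mol too low. One barrier of the step, forward or back, lies near the error of the method. Zero-point energy is missing from the electronic energies, and a hydrogen moves in this step.

Now the hydrogen in flight. C3-H4 is 1.63 Å at the top and 1.17 Å at the finish. The forecast of 1.70 Å for C3-H4 in the transition state proved 0.07 Å too long. Co4-H4 moves from 1.48 Å through 1.50 Å at the top to 1.74 Å. The forecast of 1.53 Å for Co4-H4 at the transition state came out 0.03 Å too long. Co4-C3 passes from 2.22 Å through 2.14 Å at the top to 2.22 Å. The angle Co4-H4-C3 measures 86° at the top. The old alkene carbons tell their part too. At the outset C3-C5 is 1.36 Å, at the top 1.40 Å, at the finish 1.50 Å. Co4-C5 is 2.08 Å at the top and 1.97 Å at the finish. One arrangement of the ligands was computed. The complex was taken as a singlet throughout. No other reactive group of the molecule was examined. This is a single step of the cycle, from a complex taken as formed. The drawing fixed which carbon ends on cobalt, and the calculation did not choose it.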